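How high is the barrier of this ring closure, and what is its reaction energy? The reaction as drawn is `[c:5]1c(c(c(OC)cc1[C@@H]([C@@H](C)Oc1c(cc(cc1)/C=C/C)OC)O)OC)OC[CH:6]=[CH2:8]>>[CH:6]1COc2[c:5](c([C@@H]([C@H](Oc3ccc(/C=C/C)cc3OC)C)O)cc(c2OC)OC)[CH2:8]1`. The drawing shows a six-membered ring closure by an aryl radical onto an allyl group.

In the reactant, C5 is a ring carbon that carries no hydrogen and is drawn as the radical centre. Its two ring neighbours are the carbon bearing the allyloxy oxygen and the carbon bearing the side chain with the hydroxyl group. On that oxygen stands the allyl group: a methylene, then C6, then the terminal methylene C8, with a double bond joining C6 and C8. One bond forms, C8-C5, and C8-C6 drops to a single bond. The new ring counts six atoms. In the product, C8 is a methylene bonded to both C5 and C6, and C6 is drawn as the new radical centre.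

Which distances describe this change? The double bond in the reactant gives the reference, with C8-C6 at 1.32 Å at the reactant end. How far apart are C8 and C5 at the saddle, and how long is C8-C6 there? The transition state has C8-C5 at 2.33 Å at the saddle, beside C8-C6 measuring 1.34 Å in the transition state. The product has a C8-C5 distance of 1.51 Å at the product end, beside C8-C6 at 1.48 Å at the path's end.

What remains are the energies. For these, numbers mean gas-phase free energy (298 K, 1 atm, low modes treated after Grimme), measured from the starting minimum. A neural network potential named OrbMol v2 produced both geometries and energies. The ring closure has a barrier that comes to 9.2 kcal/mol. For the step as a whole, the calculation yields a -35.5 kcal/mol reaction energy from one end of the path to the other. A single initial conformer stands behind the barrier. The potential imitates ωB97M-V/def2-TZVPD.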